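In `CCO[C:1](=[CH2:6])[N-:4][N+:3]#[C:9]C>>CCO[C:1]1=[N:4][N:3]=[C:9](C)[CH2:6]1` one bond has to be made, C9-C6, joining the two ends of the chain C6, C1, N4, N3, C9, and no bond is drawn as broken. The reactant is an open-chain, overall neutral molecule with two formal charges. C6 is a methylene end, joined by a double bond to C1. C1 carries an ethoxy group and is singly bonded to N4, which bears the formal negative charge. N3 bears the formal positive charge and is triply bonded to C9, and C9 carries a methyl group. In the same step, C1-C6 drops to a single bond, N4-C1 rises to a double bond, and C9-N3 goes from a triple to a double bond, while the formal charges on N4 and N3 disappear. The product is a neutral five-membered ring containing two nitrogen atoms. C6 keeps its two hydrogens and now stands between C1 and C9.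

The numbers of 36 reactions of our own computing, each, as drawn, a 1,5-electrocyclisation of an N-vinyl nitrile imine, stand together on a card (a summary in numbers, counted over reactions of one class) of this reaction's class; they all start from an N-vinyl nitrile imine with methyl on the nitrile carbon and a group on the vinyl carbon that bears nitrogen. The setting: electronic energy, ωB97M-V/def2-TZVP//B3LYP-D3(BJ)/def2-SVP, the gas phase; a barrier is measured from the minimum at the reactant end of the path. 14.4 kcal/mol is the card's median barrier, and 12.4 kcal/mol to 15.4 kcal/mol holds eight of ten of its barriers. How far the median of the others carries as an estimate, the members show: left out in turn and given it, they are missed by 0.9 kcal/mol on the mean; for 86% of them it lies within two kcal/mol. The other members' median gives this reaction 14.4 kcal/mol. This reaction's barrier from the calculation itself is 11.9 kcal/mol. That lies under the lower end of the span of the card's middle eight tenths. The estimate is 2.5 kcal/mol too high; this miss is larger than the card's mean error, 0.9 kcal/mol. At the saddle point, in eight of ten of the card's reactions C9-C6 measures between 2.40 Å and 2.48 Å; the card's estimate is 2.41 Å, the calculated length 2.49 Å.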